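I start with what is drawn. One molecule is `C=C[C:3]#[N+:4][O-:5]`. C3 carries a vinyl group and is triply bonded to N4. N4 has a formal positive charge, O5 a formal negative one. The other molecule is `O=C1CCC[CH:2]=[C:1]1Cl`, a six-membered ring. C1 bears the chlorine and sits next to the carbonyl carbon. C2 bears one hydrogen and continues into the chain of methylene groups.

Now the product, `C=C[C:3]1=[N:4][O:5][C@H:2]2CCCC(=O)[C@@:1]12Cl`. C3-C1 forms. O5-C2 forms. That makes two new bonds. C3-N4 drops to a double bond and C1-C2 drops to a single bond. C1 ends up with four different neighbours: chlorine, the carbonyl carbon, C2 and C3. The new ring shares the C1-C2 edge with the old one. At the saddle point the reacting atoms form a ring of five atoms: C1, C2, O5, N4, C3.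

That is the step. The geometries of the saddle point and of the minima on both sides were optimised at B3LYP-D3(BJ)/def2-SVP. Every other level is a single point on those geometries. What is open? How high is the barrier at the geometry's own level? How far does the number differ at the other levels? What does the reaction energy come to?

I need a convention before any energy: energies are given in electronic energy at B3LYP-D3(BJ)/def2-SVP in the gas phase, unless something else is named, and a barrier is counted from the separated molecules.

I take the geometry's own level as the reference. The saddle point there has a barrier in electronic energy above the separated molecules at B3LYP-D3(BJ)/def2-SVP in the gas phase that comes to 6.3 kcal/mol. For the whole step I note a -39.6 kcal/mol reaction energy in electronic energy between the separate, relaxed molecules of the two sides at B3LYP-D3(BJ)/def2-SVP in the gas phase.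

Next, the same functional with another basis set. The single points yield a barrier in electronic energy above the separated molecules at B3LYP-D3(BJ)/6-31G(d)//B3LYP-D3(BJ)/def2-SVP in the gas phase that comes to 5.4 kcal/mol. As for the shift, set against B3LYP-D3(BJ)/def2-SVP, B3LYP-D3(BJ)/6-31G(d)//B3LYP-D3(BJ)/def2-SVP moves the barrier, counted from the separated molecules, by 1.0 kcal/mol, which counts as about the same, both in electronic energy in the gas phase. The two sides are separated by a -42.0 kcal/mol reaction energy in electronic energy between the separate, relaxed molecules of the two sides at B3LYP-D3(BJ)/6-31G(d)//B3LYP-D3(BJ)/def2-SVP in the gas phase.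

On to the triple-zeta basis set, same functional. Here I find a barrier in electronic energy above the separated molecules at B3LYP-D3(BJ)/def2-TZVP//B3LYP-D3(BJ)/def2-SVP in the gas phase that comes to 10.3 kcal/mol. Set against B3LYP-D3(BJ)/def2-SVP, B3LYP-D3(BJ)/def2-TZVP//B3LYP-D3(BJ)/def2-SVP raises the barrier, counted from the separated molecules, by 4.0 kcal/mol, both in electronic energy in the gas phase. Beside it stands a -33.7 kcal/mol reaction energy in electronic energy between the separate, relaxed molecules of the two sides at B3LYP-D3(BJ)/def2-TZVP//B3LYP-D3(BJ)/def2-SVP in the gas phase.

I keep this basis set and change the functional. One level has a barrier in electronic energy above the separated molecules at PBE0-D3(BJ)/def2-TZVP//B3LYP-D3(BJ)/def2-SVP in the gas phase that comes to 10.1 kcal/mol. Set against B3LYP-D3(BJ)/def2-SVP, PBE0-D3(BJ)/def2-TZVP//B3LYP-D3(BJ)/def2-SVP raises the barrier, counted from the separated molecules, by 3.8 kcal/mol, both in electronic energy in the gas phase. It comes with a -41.2 kcal/mol reaction energy in electronic energy between the separate, relaxed molecules of the two sides at PBE0-D3(BJ)/def2-TZVP//B3LYP-D3(BJ)/def2-SVP in the gas phase.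

The next one has a barrier in electronic energy above the separated molecules at ωB97M-V/def2-TZVP//B3LYP-D3(BJ)/def2-SVP in the gas phase that comes to 10.7 kcal/mol. Set against B3LYP-D3(BJ)/def2-SVP, ωB97M-V/def2-TZVP//B3LYP-D3(BJ)/def2-SVP raises the barrier, counted from the separated molecules, by 4.3 kcal/mol, both in electronic energy in the gas phase. Its single points leave a -45.8 kcal/mol reaction energy in electronic energy between the separate, relaxed molecules of the two sides at ωB97M-V/def2-TZVP//B3LYP-D3(BJ)/def2-SVP in the gas phase.

One level remains. Its answer for the step as a whole is a -41.2 kcal/mol reaction energy in electronic energy between the separate, relaxed molecules of the two sides at M06-2X/def2-TZVP//B3LYP-D3(BJ)/def2-SVP in the gas phase. For the saddle point it returns a barrier in electronic energy above the separated molecules at M06-2X/def2-TZVP//B3LYP-D3(BJ)/def2-SVP in the gas phase that comes to 14.3 kcal/mol. Set against B3LYP-D3(BJ)/def2-SVP, M06-2X/def2-TZVP//B3LYP-D3(BJ)/def2-SVP raises the barrier, counted from the separated molecules, by 8.0 kcal/mol, both in electronic energy in the gas phase.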